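`N/[C:8](=[CH:1]/[C:6](O)(O)[NH2:7])[CH3:9]`

A: The forecaster thought at once of a ring of six atoms, with H7 handed from N7 to C9. It reasoned that one molecule should fall apart into three in a single event of the retro-ene kind.

B: Let me set the structures down before we go on. The reactant is `N/[C:8](=[CH:1]/[C:6](O)(O)[NH2:7])[CH3:9]`. The products are `O[C:6](O)=[NH:7]`, `[CH4:9]` and `N[C:8]#[CH:1]`. So what has to change between the two sides?

A: Four bonds as drawn. C9-H7 forms. N7-H7 breaks, C6-C1 breaks, and C9-C8 breaks. The atoms H7, N7, C6, C1, C8 and C9 make up the ring of six.

B: And what did the forecaster make of the groups around that ring?

A: The forecaster reasoned that the two hydroxyl groups on C6 should help the fragment leave. It thought the amino group on C8 would help the new alkyne somewhat. The forecaster argued that an alkyne should be costly to make, and that cutting a methyl group off carbon would be costly as well. It reasoned that three strong single bonds would be given up for one bond to hydrogen and some pi bonding, so the barrier was expected to stand above that of ordinary retro-ene steps.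

B: Where did it put the hydrogen?

A: The forecaster pictured H7 between its two heavy atoms. It expected H7 to be nearer to N7 than to C9 at the saddle point. Since much stretching would be needed, the forecaster judged the transition state to be central.

B: Good. Now the geometry. What does the saddle point look like?

A: The calculation gives C9-H7 at 1.26 Å and N7-H7 at 1.46 Å and C6-C1 at 1.60 Å and C9-C8 at 2.45 Å at the transition state.

B: How do the carbon-carbon distances in the skeleton compare there?

A: On the carbon skeleton: C9-C8 at the transition state, 2.45 Å, is longer than C6-C1, 1.60 Å.

B: Lengths are one view. Can we have bond orders too, and what do they mean in this case?

A: For the definitions, the charges are IAO charges and the bond orders are of Wiberg's kind, in the IAO basis, at B3LYP-D3(BJ)/def2-SVP on the data set's geometries. The calculation then gives C9-H7 with a bond order of 0.60 at the transition state and N7-H7 with a bond order of 0.33. For the carbon-carbon pair, the bond order of C9-C8 at the transition state, 0.22, is smaller than that of C6-C1, 0.80.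

B: How far has each bond changed, as a share of its whole change?

A: For the hydrogen: C9-H7 has made 61% of its change in bond order at the transition state, and N7-H7 has made 64% of its change in bond order. For the carbon skeleton: C9-C8 has made 78% of its change in bond order, and C6-C1 has made 18% of its change in bond order.

B: What can be said of C6-C1 against the other three?

A: C9-C8 is further along than C6-C1 at the transition state. C9-H7 is further along than C6-C1 at the transition state, and at the transition state, C6-C1 is less advanced than N7-H7.

B: And the two bonds that gain in order?

A: The calculation gives C6-N7 with a bond order of 1.21 at the transition state and C8-C1 with a bond order of 1.98.

B: Where does the charge sit on the methyl carbon and on the hydrogen it receives?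

A: The calculation finds C9 with a charge of -0.58 e and H7 with a charge of 0.19 e.

B: An average over the four bonds?

A: By the calculation, the four forming and breaking bonds have made 55% of their change in bond order on average.

B: Then the energies. Say how they are counted.

A: By convention, barriers are counted from the reactant as the data set optimised it on its own; unless something else is named they are given in electronic energy, in the gas phase, at B3LYP-D3/TZVP. The energies are the RGD1 data set's own, at B3LYP-D3/TZVP; the set assigned the saddle point to this reaction with a trained classifier and reports no path followed from it at a DFT level; bond orders and charges are ours, at B3LYP-D3(BJ)/def2-SVP on the data set's geometries.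

B: How high is the barrier?

A: The calculation gives a barrier in electronic energy at B3LYP-D3/TZVP in the gas phase (above the reactant as the data set optimised it on its own) that comes to 104.4 kcal/mol.

B: And the two sides against each other?

A: The calculation gives a 54.3 kcal/mol reaction energy in electronic energy at B3LYP-D3/TZVP in the gas phase (between the molecules of the two sides, each as the data set optimised it on its own).

B: What does the way back cost?

A: For the back reaction the calculation gives a reverse barrier of 50.0 kcal/mol in electronic energy at B3LYP-D3/TZVP in the gas phase (above the separate products, each as the data set optimised it on its own).

B: Now item by item. The barrier.

A: On the barrier: the blind forecast of 60.0 kcal/mol for the barrier in electronic energy at B3LYP-D3/TZVP in the gas phase (above the reactant as the data set optimised it on its own) lies 44.4 kcal/mol under the calculated value.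

B: The position of the transition state.

A: On its position: the blind forecast that the transition state would be central holds: the saddle point is central.

B: The two distances to H7.

A: On the forming bond: the blind forecast of 1.45 Å for C9-H7 at the transition state is 0.19 Å longer than the calculated value.

B: And the breaking one?

A: On the breaking bond: the forecast of 1.25 Å for N7-H7 is 0.21 Å shorter than the calculated value.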